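`CC[C:5](C)=[N+:1]=[N-:3].C[C:6]#[CH:9]>>CC[C@@:5]1(C)[N:1]=[N:3][CH:9]=[C:6]1C`

`CC[C:5](C)=[N+:1]=[N-:3].COC[C:6]#[CH:9]>>CC[C@@:5]1(C)[N:1]=[N:3][CH:9]=[C:6]1COC`

Read from left to right, both reactions drawn here are of one class: each is a 1,3-dipolar cycloaddition of a diazo compound to an alkyne.

The diazo compound is the same in the methyl member and the methoxymethyl member: `CC[C:5](C)=[N+:1]=[N-:3]`, whose carbon C5 carries an ethyl group and a methyl group and is joined to the central nitrogen N1, which is joined in turn to the terminal nitrogen N3. The partner in each is a terminal alkyne, with hydrogen on C9 and a substituent on the internal carbon C6. The same two bonds form in both reactions: C5-C6 and N3-C9. C5-N1 drops to a single bond, and C6-C9 goes from a triple bond to a double bond.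

The one group that is changed stands directly on C6, an atom that gains a bond. In the methyl member it is a methyl group, on propyne, `[CH:9]#[C:6]C`. In the methoxymethyl member it is a methoxymethyl group, `[CH:9]#[C:6]COC`, whose methylene carbon is bonded to C6 and whose oxygen lies one atom further off.

The products are `CC[C@@:5]1(C)[N:1]=[N:3][CH:9]=[C:6]1C` and `CC[C@@:5]1(C)[N:1]=[N:3][CH:9]=[C:6]1COC`. Each has a ring of five atoms with a nitrogen-nitrogen double bond, and C5 is now a ring carbon that bears the ethyl and methyl groups.

A barrier means, for both members, the height above the separated molecules; each structure is optimised at B3LYP-D3(BJ)/def2-SVP, and the harmonic frequencies are computed on it at the same level; the barriers are given at B3LYP-D3(BJ)/def2-SVP, in the gas phase, all of them; gaps of 1.0 kcal/mol or less are left uncalled; 298.15 K and 1 atm, ideal gas, are the conditions of the free energies; from two separated molecules a barrier in free energy also counts the free motion that is lost when the two move as one at the saddle point, which the electronic energy leaves out.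

The barriers in electronic energy are 12.0 kcal/mol for the methyl member and 8.0 kcal/mol for the methoxymethyl member; the methoxymethyl member's is the lower by 4.0 kcal/mol.

In free energy the calculation gives 24.8 kcal/mol for the methyl member and 22.1 kcal/mol for the methoxymethyl member; the gap is 2.7 kcal/mol, and the lower barrier is the methoxymethyl member's.

Going from electronic energy to free energy, the barrier of the methyl member moves by +12.8 kcal/mol, that of the methoxymethyl member by +14.1 kcal/mol: the gap (the methoxymethyl member's barrier less the methyl member's) goes from -4.0 kcal/mol to -2.7 kcal/mol and so moves by 1.3 kcal/mol.

With 327 pairs of 313 reactions of this class counted, a gap moves by 0.6 kcal/mol in the median where a barrier moves by 12.8 kcal/mol (sizes alone), and by 1.1 kcal/mol or less in eight pairs of ten; where the gap is called in electronic energy, in 226 pairs, the order holds in free energy in 196, turns in none and is too close to call in 30; the count takes in this pair too.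

Should a further pair of this class come up, take the gap in electronic energy as the estimate of the gap in free energy, usually to within 1.1 kcal/mol; the barriers themselves move at least twice as far: 12.8 kcal/mol in the median against 0.6 kcal/mol; how true the harmonic treatment is lies outside these numbers.

Here the gap moves by 1.3 kcal/mol, which is beyond the allowance of 1.1 kcal/mol; the methoxymethyl member has the lower barrier in electronic energy and in free energy alike: the order holds.

How often such an estimate holds was counted on some computed cases of the class; for further cases it may hold less often.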